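What has to break and what has to be made in `C[C:5]1(C)[S:2][CH:6]=[CH:3][CH:4]=[C:7]1c1cc(F)cc(F)c1>>C[C:5](C)=[C:7](c1cc(F)cc(F)c1)/[CH:4]=[CH:3]\[CH:6]=[S:2]`, and what barrier does that step have?

One bond has to break, S2-C5. The bonds to be made are second bonds between atoms that are neighbours already. The step drawn here, read from left to right, is a six-electron ring opening of a 2H-thiopyran, in which the bond from sulfur to the saturated ring carbon breaks, to an open-chain thiocarbonyl compound with a cis middle double bond.

Let us take the reactant round its ring. It is a six-membered ring of S2, C5, C7, C4, C3 and C6, with sulfur as the one ring atom that is not carbon. C5 is the saturated carbon: it bears two methyl groups and is bonded to S2 and C7. C7 carries a phenyl ring with a fluorine atom at each of its two meta positions, and a double bond joins it to C4. A single bond joins C4 to C3, and a double bond joins C3 to C6. C6 is joined to S2 by a single bond, and C4, C3 and C6 each bear one hydrogen. Both structures are neutral.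

In the product the ring is gone. S2-C6 rises to a double bond, and S2 now bears C6 alone, as the sulfur of a thiocarbonyl end. C5-C7 rises to a double bond, which places the two methyl groups on the far end of an alkene that has the aryl group on C7. C4-C3 rises to a double bond. C7-C4 drops to a single bond, and C3-C6 drops to a single bond.

Both barriers are electronic energies in the gas phase, counted from the reactant at its lowest located minimum, on geometries from B3LYP-D3(BJ)/def2-SVP. This step's barrier is 29.3 kcal/mol at M06-2X/def2-TZVP and 30.7 kcal/mol at ωB97M-V/def2-TZVP: it moves by +1.4 kcal/mol. In its class the 290 steps computed alike have a median move of +1.2 kcal/mol; eight of ten moves range from +0.8 kcal/mol to +1.4 kcal/mol: this step lies at the upper edge of that span. The ωB97M-V/def2-TZVP barrier of a next step computed alike is estimated from its M06-2X/def2-TZVP barrier by adding the class's median, and 0.4 kcal/mol is the allowance: no fewer than eight of ten counted steps lay within the allowance. The bare distance between this step's two barriers is 1.4 kcal/mol; the sum with the median is 30.5 kcal/mol, 0.2 kcal/mol the distance left: within the allowance. The 290 steps counted include this step.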